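`O=[C:8]=[CH:1]F.Clc1ccccc1[CH:2]=[O:6]>>O=[C:8]1[C@H:1](F)[C@H:2](c2ccccc2Cl)[O:6]1` is the fluoro member and `O=[C:8]=[CH:1]Br.Clc1ccccc1[CH:2]=[O:6]>>O=[C:8]1[C@H:1](Br)[C@H:2](c2ccccc2Cl)[O:6]1` is the bromo member. The two reactions drawn here belong to one class: read from left to right, each is a [2+2] cycloaddition of a ketene with a carbonyl compound to a beta-lactone.

Both members share the carbonyl partner and the bond changes. That partner is an aldehyde: its carbonyl carbon C2, double-bonded to O6, stands on a benzene ring, and the ring carbon next to that attachment carries chlorine. The ketene in each member has C8 as its central carbon, double-bonded to an oxygen on one side and to C1 on the other, and C1 carries one hydrogen and one halogen. In both reactions the new bond C1-C2 forms and the new bond C8-O6 forms, C1-C8 drops to a single bond, and C2-O6 drops to a single bond. The one group that is changed is the halogen on C1: fluorine in the fluoro member, bromine in the bromo member. It stands directly on a reacting atom, C1 being one end of the new bond C1-C2, while the chlorine stays on the benzene ring, away from the reacting atoms. Each product is a four-membered lactone ring with a carbonyl oxygen outside the ring. C1 bears fluorine in the fluoro member's product and bromine in the bromo member's, and C2 bears the chlorophenyl group in both.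

No lower barrier is named where the two lie within 1.0 kcal/mol; the barriers are told in electronic energy, in the gas phase; the zero of both barriers is the separated molecules; one set of geometries, from B3LYP-D3(BJ)/def2-SVP, serves both levels. At B3LYP/def2-SVP the barrier is 12.3 kcal/mol for the fluoro member and 19.5 kcal/mol for the bromo member; the gap is 7.2 kcal/mol, and the lower barrier is the fluoro member's. The barriers at B3LYP-D3(BJ)/def2-SVP are 6.5 kcal/mol for the fluoro member and 12.9 kcal/mol for the bromo member, a gap of 6.4 kcal/mol with the fluoro member as the lower. With the change of level the fluoro member's barrier moves by -5.8 kcal/mol and the bromo member's by -6.6 kcal/mol; taken as the bromo member's barrier less the fluoro member's, the gap is +7.2 kcal/mol at B3LYP/def2-SVP and +6.4 kcal/mol at B3LYP-D3(BJ)/def2-SVP, a move of 0.8 kcal/mol. Among 461 counted pairs that 357 reactions of the class form, a barrier's move has a median size of 5.6 kcal/mol, a gap's move one of 0.7 kcal/mol, and eight of ten gaps move by no more than 1.4 kcal/mol; the order that is called at B3LYP/def2-SVP, in 356 pairs, stands at B3LYP-D3(BJ)/def2-SVP in 318, is turned round in 1 and is too close to call in 37; this pair is one of those counted. If a further pair of this class is in question, take the gap at B3LYP/def2-SVP as the estimate of the gap at B3LYP-D3(BJ)/def2-SVP, usually to within 1.4 kcal/mol; the barriers themselves move at least twice as far: 5.6 kcal/mol in the median against 0.7 kcal/mol; these numbers are on the change of level alone, not on how true either level is. Here the gap moves by 0.8 kcal/mol and so lies within the 1.4 kcal/mol that eight of ten keep; the pair's order holds: the fluoro member has the lower barrier at B3LYP/def2-SVP and at B3LYP-D3(BJ)/def2-SVP.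

How often such an estimate holds was counted on some computed cases of the class; for further cases it may hold less often.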